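On seeing the structures, the forecaster thought the product would be very stable. I write the step down as drawn: `Clc1cccc([C:10]([CH:1]=[C:7]=[O:6])=[O:3])c1.[CH:8]#[CH:9]>>Clc1cccc(-[c:10]2[cH:1][c:7](=[O:6])[cH:9][cH:8][o:3]2)c1`. As drawn, from left to right, this step is a [4+2] cycloaddition of an alpha-oxoketene with an alkyne to a 4H-pyran-4-one. Partner A is `[O:6]=[C:7]=[CH:1][C:10](=[O:3])c1cccc(Cl)c1`, which bears C1, O3, O6, C7 and C10, and partner B is `[CH:8]#[CH:9]`, which bears C8 and C9.

I read the labels one at a time. C10 carries the chlorophenyl ring and the ketone oxygen O3. C1 joins C10 to C7, and C7 carries O6. Acetylene brings only C8 and C9. Two bonds form, O3-C8 and C7-C9. C10-C1 rises to a double bond. O3-C10 drops to a single bond, C1-C7 drops to a single bond too, and C8-C9 drops from a triple to a double bond. The product has a six-membered ring with one oxygen in it.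

Now I follow the forecaster's line of thought. The forecaster reasoned that C7 would be the most electrophilic site in the molecule. The forecaster pictured C7 as carrying the partial positive charge that a ketene should concentrate there. It expected C9 to attack at C7 and C7-C9 to be clearly shorter than O3-C8 at the transition state. The forecaster judged O3 a poor nucleophile toward an unactivated alkyne carbon, so O3-C8 should stay long. The forecaster reasoned that acetylene would be a rather unreactive partner, and it expected a barrier that would not be very low despite the reactive ketene. The forecaster concluded that a very stable product and a barely engaged oxygen end would place the transition state early.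

I turn to the calculation and take the saddle point one end at a time. The carbon-carbon contact comes up for me next. The optimised structure has C7-C9 measuring 2.08 Å at the transition state. The forecast of 2.15 Å for C7-C9 came out 0.07 Å too long, which counts as a hit. For scale, the path ends with C7-C9 measuring 1.47 Å at the product end of the path.

Now the oxygen end. The saddle point has O3-C8 measuring 2.18 Å at the transition state. The forecast of 2.55 Å for O3-C8 came out 0.37 Å too long. This side of the ring ends up with O3-C8 measuring 1.35 Å at the product end of the path.

Distances are settled, and I need a measure of bonding next. The bond orders are of Wiberg's kind, in the IAO basis and the charges are IAO charges, at B3LYP-D3(BJ)/def2-SVP. The two new contacts show a C7-C9 bond order of 0.33 at the transition state and an O3-C8 bond order of 0.19. Inside partner A, the saddle point carries a C10-C1 bond order of 1.22, an O3-C10 bond order of 1.58 and a C1-C7 bond order of 1.43. The alkyne keeps a C8-C9 bond order of 2.55.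

How far has each new bond come? C7-C9 stands at 31% of its change in bond order, and O3-C8 stands at 16% of its change in bond order. The two forming bonds have made 24% of their change in bond order on average. The blind forecast that the transition state would be early holds: the saddle point is early. Along the path the bonds change in one stage.

Then I follow the electrons between the two molecules. Partner B has given up 0.13 e of charge at the transition state, and partner A has taken up 0.13 e of charge at the transition state. I take the alkyne carbons one at a time. At C8 I go from C8 with a charge of -0.20 e at the reactant end of the path to C8 with a charge of -0.04 e at the transition state. At C9 I go from C9 with a charge of -0.21 e at the reactant end of the path to C9 with a charge of -0.25 e at the transition state. The orbitals are my next stop. I place the LUMO of partner A at -2.1 eV at B3LYP-D3(BJ)/def2-SVP beside the HOMO of partner B at -8.0 eV at B3LYP-D3(BJ)/def2-SVP. The gap from the HOMO of partner A to the LUMO of partner B at B3LYP-D3(BJ)/def2-SVP, 8.0 eV, is larger than the gap from the HOMO of partner B to the LUMO of partner A at B3LYP-D3(BJ)/def2-SVP, 5.9 eV.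

Energies come now, and I fix the convention before I read any. Barriers are counted from the separated molecules; unless something else is named they are given in electronic energy, in the gas phase, at ωB97M-V/def2-TZVP//B3LYP-D3(BJ)/def2-SVP. I begin with what the deformation of each molecule costs. The 16.0 kcal/mol of electronic energy to distort partner A, the 7.9 kcal/mol of electronic energy to distort partner B and the electronic interaction energy of -9.3 kcal/mol between them add up to the barrier of 14.6 kcal/mol in electronic energy above the separated molecules at B3LYP-D3(BJ)/def2-SVP in the gas phase. I look at the whole step next. It comes with a reaction energy of -57.0 kcal/mol in electronic energy between the separate, relaxed molecules of the two sides at ωB97M-V/def2-TZVP//B3LYP-D3(BJ)/def2-SVP in the gas phase.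

Does a surrounding medium shift the climb? Going from the gas phase to a conductor-like polarizable continuum model of toluene at B3LYP-D3(BJ)/def2-SVP, in electronic energy, raises the barrier, counted from the separated molecules, by 1.7 kcal/mol. Going from the gas phase to the SMD (solvation model based on density) continuum model of acetonitrile at B3LYP-D3(BJ)/def2-SVP, in electronic energy, raises the barrier, counted from the separated molecules, by 2.5 kcal/mol.

One question remains: how high is the barrier itself? Across the levels, the barrier in electronic energy above the separated molecules in the gas phase, always with the saddle point and the minima on both sides as optimised at B3LYP-D3(BJ)/def2-SVP, comes to 14.6 kcal/mol at B3LYP-D3(BJ)/def2-SVP, 22.7 kcal/mol at M06-2X/6-311+G(d,p), 23.3 kcal/mol at M06-2X/def2-TZVP, 13.9 kcal/mol at PBE0-D3(BJ)/def2-SVP and 22.5 kcal/mol at ωB97M-V/def2-TZVP. The blind forecast of 22.0 kcal/mol for the barrier in electronic energy above the separated molecules at ωB97M-V/def2-TZVP//B3LYP-D3(BJ)/def2-SVP in the gas phase came out 0.5 kcal/mol too low, which counts as a hit.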